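What can be read off before any energy is named? The first molecule is drawn as `FC(F)(F)c1cccc([C:8]#[N+:2][O-:9])c1`: O9 is bonded to N2, N2 to C8, and C8 carries a benzene ring with a trifluoromethyl group in the meta position. Its partner is `C[C:3]#[CH:4]`, with a triple bond between C3 and C4, a methyl group on C3 and a hydrogen on C4. C8 and O9 are the two ends that must find new partners, and C3 and C4 are the two ends on offer. Two pairings exist, and each closes a five-membered ring. Which pairing is which? On the path named substituted carbon at oxygen, `FC(F)(F)c1cccc([C:8]#[N+:2][O-:9])c1.C[C:3]#[CH:4]>>C[c:3]1[o:9][n:2][c:8](-c2cccc(C(F)(F)F)c2)[cH:4]1`, C8-C4 forms and O9-C3 forms, and the methyl group ends up on the ring carbon bonded to O9. On the path named substituted carbon at carbon, `FC(F)(F)c1cccc([C:8]#[N+:2][O-:9])c1.C[C:3]#[CH:4]>>C[c:3]1[c:8](-c2cccc(C(F)(F)F)c2)[n:2][o:9][cH:4]1`, C8-C3 forms and O9-C4 forms, and the methyl group ends up on the ring carbon bonded to C8.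

What should the structures alone lead one to say? The forecaster reasoned that the carbon at carbon approach would bring the methyl group on C3 next to the aryl ring on C8 and would cost energy. The forecaster argued that C4 would carry the larger orbital coefficient and that C8 would be the electrophilic end of its molecule. It reasoned that oxygen would then bond to C3. The forecaster judged that both effects would point the same way. The forecaster expected that the substituted carbon at oxygen path would have the lower barrier. It guessed a size for the gap between the two barriers.

Unless something else is named, an energy here is an electronic energy at ωB97M-V/def2-TZVP on geometries from B3LYP-D3(BJ)/def2-SVP in the gas phase and a barrier is counted from the separated molecules. Now the two barriers: the blind forecast that the substituted carbon at oxygen path would have the lower barrier holds: the barrier in electronic energy above the separated molecules at ωB97M-V/def2-TZVP//B3LYP-D3(BJ)/def2-SVP in the gas phase on the substituted carbon at oxygen path, 14.5 kcal/mol, is lower than that on the substituted carbon at carbon path, 16.7 kcal/mol. The blind forecast of 2.5 kcal/mol for the gap by which the substituted carbon at oxygen path would lie below the other, both barriers taken in electronic energy above the separated molecules at ωB97M-V/def2-TZVP//B3LYP-D3(BJ)/def2-SVP in the gas phase, came out 0.3 kcal/mol too large, which counts as a hit.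

Two numbers say nothing yet about the shape of the saddle points, and a sceptic wants that shape. Each holds a ring of five reacting atoms. On the substituted carbon at oxygen path the optimised structure has lengths of 2.22 Å for C8-C4 and 2.42 Å for O9-C3 at the transition state of the substituted carbon at oxygen path. How far have these bonds come? By bond order is meant the Wiberg bond order in the IAO basis, at B3LYP-D3(BJ)/def2-SVP. C8-C4 has covered 22% of the way to its product bond order at the transition state of the substituted carbon at oxygen path, and O9-C3 has covered 15% of the way to its product bond order.

The same two questions go to the other path, whose saddle point shows lengths of 2.25 Å for C8-C3 and 2.27 Å for O9-C4 at the transition state of the substituted carbon at carbon path. Here C8-C3 has covered 22% of the way to its product bond order, and O9-C4 has covered 19% of the way to its product bond order. Does one of these two bonds run in front of its partner? At the transition state of the substituted carbon at carbon path, C8-C3 and O9-C4 are about equally far along. And where do the saddle points stand along their paths? In the calculation, the transition state is early in both paths.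

What remains to be asked of the two paths side by side? The substituted carbon at oxygen path is favoured over the substituted carbon at carbon path, of the paths computed, and the barrier in electronic energy above the separated molecules at ωB97M-V/def2-TZVP//B3LYP-D3(BJ)/def2-SVP in the gas phase of the substituted carbon at oxygen path lies 2.2 kcal/mol below that of the substituted carbon at carbon path. The level used for the geometries offers a second look at the barriers: the barrier in electronic energy above the separated molecules at B3LYP-D3(BJ)/def2-SVP in the gas phase on the substituted carbon at oxygen path, 10.2 kcal/mol, is lower than that on the substituted carbon at carbon path, 12.9 kcal/mol. And what of the two products? The reaction energy in electronic energy between the separate, relaxed molecules of the two sides at ωB97M-V/def2-TZVP//B3LYP-D3(BJ)/def2-SVP in the gas phase on the substituted carbon at oxygen path, -86.7 kcal/mol, is lower than that on the substituted carbon at carbon path, -82.4 kcal/mol.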